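`Br[c:8]1[cH:7][cH:2]o[cH:1]1.C/[CH:5]=[CH:4]/C#N`

Let us put the bonds on the board. Two bonds have to be made: C2-C4 forms and C1-C5 forms. No bond is broken outright. In the furan `Br[c:8]1[cH:7][cH:2]o[cH:1]1`, C2 and C1 are the two carbons next to the ring oxygen, and C8 carries the bromine. In the nitrile `C/[CH:5]=[CH:4]/C#N`, C4 carries the cyano group and C5 the methyl group. As we draw it, C2-C7 drops to a single bond, C8-C1 drops to a single bond, C4-C5 drops to a single bond, and C7-C8 rises to a double bond. What comes out is the oxygen-bridged bicycle `C[C@H:5]1[C@H:4](C#N)[C@@H:2]2[CH:7]=[C:8](Br)[C@H:1]1O2`, with the bromine still on C8 at the remaining double bond.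

At the saddle point the reacting atoms form a ring of six, and the approach we are looking at is endo.

Now the questions. How high is the barrier for this step? What does the reaction give back? And how does each answer depend on the level we ask? We need a convention here: what follows is electronic energy at B3LYP-D3(BJ)/def2-SVP in the gas phase wherever nothing else is named, with each barrier counted from the separated molecules. The saddle point and the minima on both sides were optimised there; every other level is a single point on those structures.

We begin with the geometry's own level, where the calculation finds a 16.5 kcal/mol barrier in electronic energy above the separated molecules at B3LYP-D3(BJ)/def2-SVP in the gas phase. Beside it stands a reaction energy of -10.2 kcal/mol in electronic energy between the separate, relaxed molecules of the two sides at B3LYP-D3(BJ)/def2-SVP in the gas phase.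

Next on the board we have a 25.4 kcal/mol barrier in electronic energy above the separated molecules at B3LYP/6-31G(d)//B3LYP-D3(BJ)/def2-SVP in the gas phase. Against our starting point, going from B3LYP-D3(BJ)/def2-SVP to B3LYP/6-31G(d)//B3LYP-D3(BJ)/def2-SVP, in electronic energy in the gas phase, raises the barrier, counted from the separated molecules, by 8.9 kcal/mol. For the two sides we write a reaction energy of -3.4 kcal/mol in electronic energy between the separate, relaxed molecules of the two sides at B3LYP/6-31G(d)//B3LYP-D3(BJ)/def2-SVP in the gas phase.

We turn to the next name and obtain a 20.3 kcal/mol barrier in electronic energy above the separated molecules at M06-2X/def2-TZVP//B3LYP-D3(BJ)/def2-SVP in the gas phase. Here going from B3LYP-D3(BJ)/def2-SVP to M06-2X/def2-TZVP//B3LYP-D3(BJ)/def2-SVP, in electronic energy in the gas phase, raises the barrier, counted from the separated molecules, by 3.8 kcal/mol. The computed balance of the two sides is a reaction energy of -11.5 kcal/mol in electronic energy between the separate, relaxed molecules of the two sides at M06-2X/def2-TZVP//B3LYP-D3(BJ)/def2-SVP in the gas phase.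

One name is left, and it yields an 18.8 kcal/mol barrier in electronic energy above the separated molecules at ωB97X-D/def2-SVP//B3LYP-D3(BJ)/def2-SVP in the gas phase. With it comes a reaction energy of -16.0 kcal/mol in electronic energy between the separate, relaxed molecules of the two sides at ωB97X-D/def2-SVP//B3LYP-D3(BJ)/def2-SVP in the gas phase. As for the shift, going from B3LYP-D3(BJ)/def2-SVP to ωB97X-D/def2-SVP//B3LYP-D3(BJ)/def2-SVP, in electronic energy in the gas phase, raises the barrier, counted from the separated molecules, by 2.3 kcal/mol.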